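Question: how does the ring of `CC1(N)CONN1` come apart into `C=C(C)N` and `[H]/N=[NH+]/[O-]`, what does the saddle point look like, and how high is it?

The forecaster could see the drawn structures, the list of bonds that change, and the method and medium; it could see no length, no bond order and no energy. The labelled reaction is `C[C:5]1(N)[NH:1][NH:2][O:6][CH2:9]1>>C[C:5](N)=[CH2:9].[H]/[N:1]=[NH+:2]/[O-:6]`. The reactant is a ring of five atoms: C5, N1, N2, O6 and C9. C5 carries a methyl group and an amino group, and C9 is a methylene group. C5-N1 breaks, C9-O6 breaks and N1-N2 becomes a double bond, while C5-C9 rises to a double bond in the open product. The other fragment keeps N1, N2 and O6 in a chain, drawn with a positive formal charge on N2 and a negative one on O6.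

The forecaster reasoned that stretching the bond from C5 to N1 would put positive charge on C5. It thought that the lone pair of the amino group would stabilise that charge, and that N1 would take up the negative charge. The forecaster therefore expected this bond to be stretched a long way at the saddle point. The methylene end should have no such help, so the forecaster expected its bond to oxygen to be stretched only moderately. On the energy, the forecaster argued that a charge-separated fragment would be poorly stabilised without a surrounding medium. The forecaster concluded that the reaction would cost energy and that the saddle point should look like the products. It thought that the amino group would ease the climb, but that the cost of separating charge would remain.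

Now the optimised structures. The ring starts with C5-N1 at 1.48 Å at the reactant end of the path and C9-O6 at 1.43 Å. At the saddle point the reacting atoms form a ring of five atoms, and the carbon-nitrogen distance comes out as C5-N1 at 2.10 Å at the transition state. The forecast of 2.35 Å for C5-N1 was 0.25 Å too long. The geometry has C9-O6 at 1.96 Å. For this second distance, the forecast of 1.85 Å for C9-O6 was 0.11 Å too short, which counts as a hit.

How far have the bonds come? A word on definitions: the charges are IAO charges and the bond orders are of Wiberg's kind, in the IAO basis, at B3LYP-D3(BJ)/def2-SVP. In these terms, C5-N1 has covered 58% of the way to its product bond order at the transition state, and C9-O6 has covered 51% of the way to its product bond order. The ring also shows a bond order of 1.35 for C5-C9, a bond order of 1.27 for N2-N1 and a bond order of 1.23 for N2-O6. As for the course of the path, along the path the bonds change in one stage. The mean is the next thing to ask for: on average the two breaking bonds stand at 55% of their change in bond order at the transition state. On the place of the saddle point, the blind forecast that the transition state would be late does not hold: the saddle point is central.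

The energies remain, and here energies are given in electronic energy at M06-2X/def2-TZVP//B3LYP-D3(BJ)/def2-SVP in the gas phase, unless something else is named, and a barrier is counted from the minimum at the reactant end of the path. The products lie at a reaction energy of 10.6 kcal/mol in electronic energy between the minima at the two ends of the path at M06-2X/def2-TZVP//B3LYP-D3(BJ)/def2-SVP in the gas phase. The calculation finds a barrier of 46.6 kcal/mol in electronic energy above the minimum at the reactant end of the path at M06-2X/def2-TZVP//B3LYP-D3(BJ)/def2-SVP in the gas phase. Set against that height, the blind forecast of 33.0 kcal/mol for the barrier in electronic energy above the minimum at the reactant end of the path at M06-2X/def2-TZVP//B3LYP-D3(BJ)/def2-SVP in the gas phase was 13.6 kcal/mol too low.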